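At the saddle point of the step drawn here, how far have the breaking and the forming carbon-nitrogen bonds come, and how high does that point lie?

The step is `COC(=O)C[C:7](=[CH2:3])[CH2:5][N:8]=[N+:9]=[N-:6]>>COC(=O)C[C:7]([CH2:3][N:6]=[N+:9]=[N-:8])=[CH2:5]`. As drawn, from left to right, this step is a [3,3]-sigmatropic shift of an allylic azide (Winstein rearrangement). The molecules on the two sides of this step are the same, though atoms have changed places: the step is degenerate.

Read the drawing from left to right. In the reactant, C5 carries the azide chain through N8, the chain runs on through N9 and ends at N6, and C7 is joined to C5 by a single bond and to C3 by a double bond. C7 bears one further substituent, a methylene link to the methyl ester group, and that group stands on neither C3 nor C5. To reach the product, N8-C5 breaks and N6-C3 forms, C7-C3 drops to a single bond and C5-C7 rises to a double bond. N8-N9 and N9-N6 are drawn double on both sides.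

Three structural questions are open. How long are the two carbon-nitrogen contacts at the saddle point, how far has each bond order changed there, and what charge do the atoms of the new bond carry?

The optimised saddle point has N6-C3 at 2.06 Å and N8-C5 at 2.10 Å at the transition state. Bond orders are Wiberg bond orders in the IAO basis and charges are IAO charges, at B3LYP-D3(BJ)/def2-SVP. On the new bond this structure shows an N6-C3 bond order of 0.39 at the transition state, and on the old one an N8-C5 bond order of 0.37. The azide chain has an N9-N6 bond order of 1.90 and an N8-N9 bond order of 1.89. N6-C3 has made 41% of its change in bond order, and N8-C5 has made 61% of its change in bond order. On average the two forming and breaking bonds stand at 51% of their change in bond order. The path runs in one stage, and the transition state is central.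

Now the two atoms of the new bond. They carry a charge of -0.17 e on N6 at the reactant end of the path and a charge of -0.29 e on C3. Beside these stand a charge of -0.27 e on N6 at the transition state and a charge of -0.18 e on C3.

How high is the saddle point above the reactant? Here the level is ωB97M-V/def2-TZVP//B3LYP-D3(BJ)/def2-SVP in the gas phase, energies are told in electronic energy and a barrier is measured from the reactant at its lowest located minimum, save where something else is named. The calculation gives a 28.4 kcal/mol barrier above the reactant at its lowest located minimum, in electronic energy at ωB97M-V/def2-TZVP//B3LYP-D3(BJ)/def2-SVP in the gas phase.

Does a continuum medium move the climb? Going from the gas phase to the SMD (solvation model based on density) continuum model of acetonitrile at B3LYP-D3(BJ)/def2-SVP, in electronic energy, lowers the barrier, counted from the reactant at its lowest located minimum, by 1.4 kcal/mol.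

Where does the step end, once the saddle point is passed? The path closes with a reaction energy that comes to 0.0 kcal/mol between the reactant and the product, each at its lowest located minimum, in electronic energy at ωB97M-V/def2-TZVP//B3LYP-D3(BJ)/def2-SVP in the gas phase.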